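Which groups sit on or next to the reacting atoms in `C[C:8](C)=[CH:1][CH2:7][O:4][S@@:9](=O)c1ccc(C#N)cc1>>C[C:8](C)([CH:1]=[CH2:7])[S:9](=O)(c1ccc(C#N)cc1)=[O:4]`? C8 carries two methyl groups and is double-bonded to C1, which bears one hydrogen. C7 is a methylene group joined to C1 and to O4. O4 links this carbon chain to S9. S9 bears O4, a doubly bonded oxygen, a benzene ring with a cyano group para to sulfur, and a lone pair, and the drawing gives it a defined configuration.

What kind of step is drawn here?

As drawn, from left to right, this step is a [2,3] rearrangement of an allyl sulfinate to an allyl sulfone.

Which bonds change, and between which atoms? C7-O4 breaks, so the carbon chain parts from O4 at its methylene end. C8-S9 forms, so sulfur binds the carbon with the two methyl groups. C8-C1 drops to a single bond. C1-C7 rises to a double bond. O4-S9 rises to a double bond.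

What is new in the product? C8 is now a quaternary carbon, bearing S9 and a vinyl group made of C1 and C7. S9 has lost its lone pair and now bears two doubly bonded oxygens, and with these two alike it is no longer a stereocentre.

Which atoms take part at the saddle point? There, the reacting atoms C8, C1, C7, O4 and S9 form a ring of five atoms.

The geometries come from B3LYP-D3(BJ)/def2-SVP; the barriers, electronic energies in the gas phase, count from the reactant at its lowest located minimum.

The barrier of this step: 30.4 kcal/mol at B3LYP-D3(BJ)/def2-SVP; 32.7 kcal/mol at ωB97M-V/def2-TZVP; the move, +2.3 kcal/mol.

In its class 98 steps are computed alike, median move +0.7 kcal/mol; between -0.7 kcal/mol and +1.6 kcal/mol fall eight of ten moves: this step lies over the upper end of that span.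

A median move of +0.7 kcal/mol is less than the scatter around it: the allowance counts for more than the median; for a next step of this class computed alike, add the class's median to its barrier at B3LYP-D3(BJ)/def2-SVP and allow 1.4 kcal/mol either way for the barrier at ωB97M-V/def2-TZVP: eight of ten or more of the counted steps lay inside.

With no median added, this step's two barriers, 30.4 kcal/mol and 32.7 kcal/mol, are 2.3 kcal/mol apart; adding the median gives 31.1 kcal/mol and leaves 1.6 kcal/mol: outside the allowance.

This step is one of the 98 steps counted.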